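`COC(=O)c1ccc([CH2:7][CH2:1][O:6][CH:9]=[O:5])cc1>>COC(=O)c1ccc([CH:7]=[CH2:1])cc1.[O:6]=[CH:9][OH:5]`

`C1CC([CH2:7][CH2:1][O:6][CH:9]=[O:5])C1>>[OH:5][CH:9]=[O:6].C1CC([CH:7]=[CH2:1])C1`

One class holds both reactions shown: taken from left to right as drawn, either one is an ester pyrolysis (syn elimination of an acid from a carboxylic or carbonic ester).

The 4-(methoxycarbonyl)phenyl member and the cyclobutyl member have one reacting core in common: a formate ester whose single-bonded oxygen O6 is joined to the methylene carbon C1, with C1 joined to C7 and H7 among the hydrogens on C7. The formyl carbon C9 carries O6 and the carbonyl oxygen O5. The left-hand side of each reaction holds this ester as one molecule. The right-hand side holds two molecules: formic acid, which contains C9, O5, O6 and H7, and an alkene, which contains C1, C7 and the changed group. Between the two sides, H7-O5 is a new bond. H7-C7 is lost, and C1-O6 is lost. C7-C1 rises to a double bond. O6-C9 rises to a double bond, and C9-O5 drops to a single bond. The one group that is changed sits on C7 on both sides, on an atom whose bonds change and next to C1. In the 4-(methoxycarbonyl)phenyl member it is a benzene ring bound to C7 through one ring carbon, with the methoxycarbonyl ester group on the ring carbon opposite. In the cyclobutyl member it is a saturated four-membered carbon ring bound to C7 through one ring carbon. C7 is a saturated carbon on the left-hand side and an alkene carbon on the right-hand side.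

Lower means more negative or less positive, and a lower member is named only where the two differ by more than 1.0 kcal/mol; structures are not part of the comparison: reactants and products are those optimised at B3LYP-D3(BJ)/def2-SVP for both levels; right-hand side less left-hand side, taken between the separate, relaxed molecules of the two sides: that is either member's reaction energy; the four reaction energies are electronic energies, computed for the gas phase. At M06-2X/def2-TZVP, 16.3 kcal/mol is computed as the reaction energy of the 4-(methoxycarbonyl)phenyl member, 18.0 kcal/mol as that of the cyclobutyl member: the 4-(methoxycarbonyl)phenyl member is lower in reaction energy by 1.7 kcal/mol. Taken at ωB97M-V/def2-TZVP, the reaction energy is 16.2 kcal/mol in the 4-(methoxycarbonyl)phenyl member's case and 17.3 kcal/mol in the cyclobutyl member's: a difference of 1.1 kcal/mol, and the 4-(methoxycarbonyl)phenyl member lies lower. The difference, the cyclobutyl member's reaction energy less the 4-(methoxycarbonyl)phenyl member's, is what a formal exchange would cost or give: the cyclobutyl member's reaction forwards together with the 4-(methoxycarbonyl)phenyl member's backwards. From M06-2X/def2-TZVP to ωB97M-V/def2-TZVP, -0.1 kcal/mol is the shift of the 4-(methoxycarbonyl)phenyl member's reaction energy and -0.7 kcal/mol that of the cyclobutyl member's; the difference was +1.7 kcal/mol and becomes +1.1 kcal/mol: a change of 0.6 kcal/mol. Within the class (153 counted pairs from 163 reactions), 0.2 kcal/mol is the median size of a difference's change, 0.3 kcal/mol that of a reaction energy's shift; in eight pairs out of ten the change is 0.6 kcal/mol or less; of 79 pairs with a lower member at M06-2X/def2-TZVP, that member is still the lower at ωB97M-V/def2-TZVP in 71, the other one in none, and the call is too close in 8; this pair was itself counted. In the case of one more pair from this class, the difference at M06-2X/def2-TZVP serves as the estimate at ωB97M-V/def2-TZVP, to within 0.6 kcal/mol eight times out of ten; in 71 of the 79 ranked pairs the lower member stays the same; single reaction energies are shifted more, but less than twice as much: 0.3 kcal/mol against 0.2 kcal/mol in the median; agreement between the two settings is counted; the accuracy of either level is a separate matter. The rule, applied to this pair, misses by 0.6 kcal/mol, within the 0.6 kcal/mol allowed; at M06-2X/def2-TZVP as at ωB97M-V/def2-TZVP, the lower reaction energy belongs to the 4-(methoxycarbonyl)phenyl member.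

How often such an estimate holds was counted on some computed cases of the class; for further cases it may hold less often.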